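What sits on the reacting atoms of `C/[CH:3]=[CH:5]/[CH:2]=[CH2:7].CCOC[CH:8]=[O:9]>>CCOC[C@H:8]1[C@@H:3](C)[CH:5]=[CH:2][CH2:7][O:9]1`? C3 carries a methyl group, while C7 is a bare methylene end. The aldehyde carbon C8 holds the ethoxymethyl chain and is doubly bonded to O9. Which bonds have to change? C3-C8 and C7-O9 form. C5-C2 rises to a double bond, and C3-C5, C2-C7 and C8-O9 each drop to a single bond. The product ring counts six atoms: C8, C3, C5, C2, C7 and O9.

The step drawn here, read from left to right, is a hetero-Diels-Alder reaction of a diene with a heterodienophile.

What would one expect from the structures alone? The forecaster reasoned that the single methyl group would activate the diene only modestly. The forecaster judged the plain alkyl aldehyde a weak partner. It reasoned that neither a conjugating acceptor nor a catalyst would help the carbonyl. The forecaster expected little relief in the barrier from either partner. For the energy of the whole step, the forecaster reasoned that two pi bonds would be traded for two sigma bonds. The lost carbonyl pi bond should be strong, and the gain should be smaller than in an all-carbon cycloaddition. The reaction energy should be clearly exothermic but not dramatic.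

How high is the barrier, and what does that question even mean? Before any height can be told, here the level is ωB97M-V/def2-TZVP//B3LYP-D3(BJ)/def2-SVP in the gas phase, energies are told in electronic energy and a barrier is measured from the separated molecules, save where something else is named. The calculation finds a barrier of 25.4 kcal/mol at ωB97M-V/def2-TZVP//B3LYP-D3(BJ)/def2-SVP in the gas phase, in electronic energy, above the separated molecules. The blind forecast of 28.0 kcal/mol for the barrier in electronic energy above the separated molecules at ωB97M-V/def2-TZVP//B3LYP-D3(BJ)/def2-SVP in the gas phase turned out 2.6 kcal/mol too high.

Is bare electronic energy enough? Zero-point energy brings a barrier of 28.3 kcal/mol at ωB97M-V/def2-TZVP//B3LYP-D3(BJ)/def2-SVP in the gas phase, in electronic energy with zero-point energy, above the separated molecules. Enthalpy brings a barrier of 27.0 kcal/mol at ωB97M-V/def2-TZVP//B3LYP-D3(BJ)/def2-SVP in the gas phase, in enthalpy, above the separated molecules. And free energy? Its count comes to a barrier of 41.6 kcal/mol at ωB97M-V/def2-TZVP//B3LYP-D3(BJ)/def2-SVP in the gas phase, in free energy (harmonic, 1 atm), above the separated molecules. That count treats every vibration as harmonic, and a sceptic will ask about the soft ones. The treatment of low modes after Grimme places each vibration's entropy between that of a harmonic oscillator and that of a free rotor, the softer the vibration the closer to the rotor, while zero-point energy and enthalpy stay harmonic. This treatment gives a barrier of 42.4 kcal/mol at ωB97M-V/def2-TZVP//B3LYP-D3(BJ)/def2-SVP in the gas phase, in free energy (low modes after Grimme, 1 atm), above the separated molecules. The standard state remains to be asked about. Its change gives a barrier of 39.7 kcal/mol at ωB97M-V/def2-TZVP//B3LYP-D3(BJ)/def2-SVP in the gas phase, in free energy (harmonic, 1 M), above the separated molecules. The low-mode treatment then leads to a barrier of 40.5 kcal/mol at ωB97M-V/def2-TZVP//B3LYP-D3(BJ)/def2-SVP in the gas phase, in free energy (low modes after Grimme, 1 M), above the separated molecules.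

So far every count has started from the separated molecules, but must it? The two partners can first form a complex, and from that minimum the calculation has a barrier of 27.0 kcal/mol at ωB97M-V/def2-TZVP//B3LYP-D3(BJ)/def2-SVP in the gas phase, in electronic energy, above the complex of the two partners. The free-energy count from the same complex stands at a barrier of 30.9 kcal/mol at ωB97M-V/def2-TZVP//B3LYP-D3(BJ)/def2-SVP in the gas phase, in free energy (harmonic, 1 atm), above the complex of the two partners.

Where does the step lead? On the reaction energy, the blind forecast of -27.0 kcal/mol for the reaction energy in electronic energy between the separate, relaxed molecules of the two sides at ωB97M-V/def2-TZVP//B3LYP-D3(BJ)/def2-SVP in the gas phase turned out 0.6 kcal/mol too low, which counts as a hit. The step shows a -26.4 kcal/mol reaction energy at ωB97M-V/def2-TZVP//B3LYP-D3(BJ)/def2-SVP in the gas phase, in electronic energy, between the separate, relaxed molecules of the two sides. The path has a -21.7 kcal/mol reaction energy at ωB97M-V/def2-TZVP//B3LYP-D3(BJ)/def2-SVP in the gas phase, in electronic energy, between the minima at the two ends of the path. The optimisation gives a -18.9 kcal/mol reaction energy at B3LYP-D3(BJ)/def2-SVP in the gas phase, in electronic energy, between the minima at the two ends of the path.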